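The ring of atoms in which the bonds change in `Fc1cccc([C@@H:1]([O:2][CH:7]=[CH2:4])[CH:5]=[CH2:6])c1>>Fc1cccc(/[CH:1]=[CH:5]/[CH2:6][CH2:4][CH:7]=[O:2])c1` has six atoms at the saddle point, taken in turn O2, C7, C4, C6, C5 and C1, and its shape there is a boat. The step drawn here, read from left to right, is a Claisen-type [3,3]-sigmatropic rearrangement of an allyl vinyl or allyl aryl ether, sulfide or amine. The reactant `[CH2:4]=[CH:7][O:2][C@@H:1]([CH:5]=[CH2:6])c1cccc(F)c1` has O2 as its ether oxygen, bonded to C1 on one side and to C7 on the other. C7 bears one hydrogen and is double-bonded to C4, a terminal methylene carbon. C1 is a stereocentre that bears one hydrogen, a meta-fluorophenyl ring and C5, and C5 bears one hydrogen and is double-bonded to C6, the second terminal methylene carbon. Between the two methylene ends C4-C6 forms, and O2-C1 breaks. C7-O2 rises to a double bond, C1-C5 rises to a double bond, and C4-C7 and C5-C6 each drop to a single bond. The product `[O:2]=[CH:7][CH2:4][CH2:6]/[CH:5]=[CH:1]/c1cccc(F)c1` is an aldehyde with its carbonyl at C7; C1 has lost its stereocentre and bears the fluorophenyl ring on a trans double bond. B3LYP-D3(BJ)/def2-SVP, gas phase, for energies, geometries and harmonic frequencies alike; in this class one molecule passes through the saddle point, and both barriers count from the reactant at its lowest located minimum. Vibrations keep half a quantum each even at absolute zero: the zero-point energy; its change on the way to the saddle point goes into the barrier. This step has an electronic barrier of 27.4 kcal/mol; with zero-point energy it stands at 25.7 kcal/mol: a correction of -1.7 kcal/mol. The class is counted over 2,211 steps: their median correction is -1.4 kcal/mol, and four in five of them fall between -1.8 kcal/mol and -0.9 kcal/mol; the step told here lies inside that range. The rule to carry over: electronic barrier less 1.4 kcal/mol gives the barrier with zero-point energy, within 0.5 kcal/mol for at least four in five counted steps. Checked on this step itself: 26.0 kcal/mol from the rule, 25.7 kcal/mol from the calculation, a distance of 0.3 kcal/mol, inside the margin. On the same geometries the more reliable ωB97M-V/def2-TZVP gives this step an electronic barrier of 35.6 kcal/mol.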